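`c1csc([C:3]#[N+:8][O-:1])c1.CO/[CH:6]=[CH:4]/C=O`

Five reacting atoms, C3, N8, O1, C6 and C4, make up the ring at the transition state of `c1csc([C:3]#[N+:8][O-:1])c1.CO/[CH:6]=[CH:4]/C=O>>CO[C@@H:6]1[O:1][N:8]=[C:3](c2cccs2)[C@H:4]1C=O`. As drawn, from left to right, this step is a 1,3-dipolar cycloaddition of a nitrile oxide to an alkene. C3 and O1 are the two ends of one partner, linked through N8. C4 and C6 are the two ends of the double bond in the other partner, with the carbonyl group on C4 and the methoxy group on C6. Two bonds form, C3-C4 and O1-C6, while C4-C6 drops to a single bond and C3-N8 drops from a triple to a double bond.

That much the drawing tells. A sceptic still has questions to ask of any quoted barrier. How high is the saddle point? In what kind of energy is that height meant? From which starting point is it counted?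

Unless something else is named, barriers are counted from the separated molecules and given in electronic energy, in the gas phase, at ωB97M-V/def2-TZVP//B3LYP-D3(BJ)/def2-SVP. The calculation finds a barrier that comes to 10.7 kcal/mol above the separated molecules, in electronic energy at ωB97M-V/def2-TZVP//B3LYP-D3(BJ)/def2-SVP in the gas phase. Is that the number to quote? It is bare electronic energy, and molecules vibrate. Zero-point energy is the vibrational energy that a molecule retains even in its lowest vibrational state. With this term the step has a barrier that comes to 11.1 kcal/mol above the separated molecules, in electronic energy with zero-point energy at ωB97M-V/def2-TZVP//B3LYP-D3(BJ)/def2-SVP in the gas phase. Enthalpy is the next kind to check, and there the step shows a barrier that comes to 10.8 kcal/mol above the separated molecules, in enthalpy at ωB97M-V/def2-TZVP//B3LYP-D3(BJ)/def2-SVP in the gas phase. What of free energy? Here the saddle point carries a barrier that comes to 23.9 kcal/mol above the separated molecules, in free energy (harmonic, 1 atm) at ωB97M-V/def2-TZVP//B3LYP-D3(BJ)/def2-SVP in the gas phase. How great is the step from the electronic count? Going from electronic energy to free energy (harmonic, 1 atm) at B3LYP-D3(BJ)/def2-SVP in the gas phase raises the barrier, counted from the separated molecules, by 13.2 kcal/mol. The treatment of the low modes is one more choice to question, and with it the calculation has a barrier that comes to 24.7 kcal/mol above the separated molecules, in free energy (low modes after Grimme, 1 atm) at ωB97M-V/def2-TZVP//B3LYP-D3(BJ)/def2-SVP in the gas phase. The standard state remains to be checked. The harmonic treatment there yields a barrier that comes to 22.1 kcal/mol above the separated molecules, in free energy (harmonic, 1 M) at ωB97M-V/def2-TZVP//B3LYP-D3(BJ)/def2-SVP in the gas phase. The low-mode treatment yields a barrier that comes to 22.8 kcal/mol above the separated molecules, in free energy (low modes after Grimme, 1 M) at ωB97M-V/def2-TZVP//B3LYP-D3(BJ)/def2-SVP in the gas phase.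

Every one of these barriers starts from the separated molecules. Yet the two partners also form a complex, and a count can start there. From that complex the calculation reports a barrier that comes to 17.4 kcal/mol above the complex of the two partners, in electronic energy at ωB97M-V/def2-TZVP//B3LYP-D3(BJ)/def2-SVP in the gas phase. For free energy, the count from the complex stands as a barrier that comes to 19.4 kcal/mol above the complex of the two partners, in free energy (harmonic, 1 atm) at ωB97M-V/def2-TZVP//B3LYP-D3(BJ)/def2-SVP in the gas phase. And at the level of the geometries, how far apart do the two zeros lie? Counted from the complex of the two partners the barrier in electronic energy at B3LYP-D3(BJ)/def2-SVP in the gas phase is 9.2 kcal/mol higher than counted from the separated molecules. The depth of the complex is no sharp number here: in a double-zeta basis close partners borrow each other's basis functions, and that lowers both the complex and the transition state by a few kcal/mol against the separated molecules.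

Where does the step lead, once the ring has closed in `CO[C@@H]1ON=C(c2cccs2)[C@H]1C=O`? The step has a reaction energy of -28.7 kcal/mol between the minima at the two ends of the path, in electronic energy at B3LYP-D3(BJ)/def2-SVP in the gas phase. The calculation reaches a reaction energy of -40.2 kcal/mol between the minima at the two ends of the path, in electronic energy at ωB97M-V/def2-TZVP//B3LYP-D3(BJ)/def2-SVP in the gas phase.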